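What sits on the reacting atoms? Take the drawing: `C=C1C(=O)O[C@H]2[C@@H](OC(C)=O)[C@@H]1[C@H](OC(=O)C(C)(C)O)[C@H]([C:6](C=O)=[CH2:1])[C@@]2(C)[C@@H]1CO1.C[CH:5]C>>C=C1C(=O)O[C@H]2[C@@H](OC(C)=O)[C@@H]1[C@H](OC(=O)C(C)(C)O)[C@H]([C:6](C=O)[CH2:1][CH:5](C)C)[C@@]2(C)[C@@H]1CO1`. C1 is a methylene carbon, double-bonded to C6. C6 carries an aldehyde group and a ring carbon of the polycyclic substrate. C5 is the radical carbon of the isopropyl radical and bears two methyl groups.

Read left to right, the step is an addition of a carbon radical to the methylene end of an alkene that bears a carbonyl group.

What has to change? C1-C5 forms, C6-C1 drops to a single bond, and the product carries its radical centre on C6.

From the structures alone, what should one look for? The forecaster reasoned that the isopropyl radical would be nucleophilic and that C1 would be the electrophilic end of an electron-poor alkene. It expected charge transfer between them to lower the barrier. The forecaster assumed that attractive contacts between the partners would make the barrier larger. The forecaster reasoned that the new radical should gain from delocalization into the aldehyde group, and that the step should release energy. It reasoned that the transition state should therefore be early, with the forming bond long.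

What do the bonds look like? The alkene bond needs a yardstick, and the calculation supplies C6-C1 measuring 1.33 Å at the reactant end of the path. The saddle point shows C1-C5 measuring 2.38 Å at the transition state and C6-C1 measuring 1.35 Å at the transition state. The forecast of 2.32 Å for C1-C5 came out 0.06 Å too short.

What do these lengths compare with on the far side of the step? The optimised structure there has C1-C5 measuring 1.55 Å at the product end of the path and C6-C1 measuring 1.49 Å at the product end of the path.

Now the height of the barrier, and the terms of the count first. The scale is gas-phase electronic energy, and a barrier counts from the complex of the two partners, where nothing else is named. OrbMol v2, a neural network potential, gave the geometries and energies.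

For this step the calculation finds a barrier of 4.3 kcal/mol. The blind forecast of 6.5 kcal/mol for the barrier came out 2.2 kcal/mol too high. Only one starting conformer was followed.

One question remains: what is the balance of the whole step? The calculation puts it at a -30.8 kcal/mol reaction energy, between the minima at the two ends of the path. The potential was trained to reproduce ωB97M-V/def2-TZVPD results.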